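`C[SiH:5](C)[CH2:9][CH:1]=[O:6]>>C[SiH:5](C)[O:6][CH:1]=[CH2:9]`

`CCC(=O)[C:1](=[O:6])[CH2:9][SiH:5](C)C>>CCC(=O)[C:1]([O:6][SiH:5](C)C)=[CH2:9]`

The pair shown is made of two reactions of a single class: from left to right as drawn, a 1,3-shift of a silyl group from carbon to oxygen each time.

Both the hydrogen member and the propanoyl member share one reacting chain on the left-hand side: Si5, bearing one hydrogen and two methyl groups, is bonded to the methylene carbon C9, C9 is bonded to C1, and C1 carries a double bond to O6. On the right-hand side each member is a silyl enol ether, with O6 between Si5 and C1 and a methylene end at C9. The bond changes are identical in the two members, so I'll write them once: Si5-O6 is the new bond and Si5-C9 is lost. C9-C1 rises to a double bond. C1-O6 drops to a single bond. The one group that differs stands on C1. In the hydrogen member C1 bears a hydrogen, and the left-hand side is an aldehyde. In the propanoyl member C1 bears a propanoyl group, attached through its carbonyl carbon, and the left-hand side has two carbonyl groups on neighbouring carbons. Note for later: on both sides this group is directly on C1, an atom whose bonds change, and on neither side is it bonded to Si5, C9 or O6.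

A reaction energy is, for both members, the difference between the reactant and the product, each at its lowest located minimum, left-hand side subtracted from right-hand side; lower means more negative or less positive, and a lower member is named only where the two differ by more than 1.0 kcal/mol; the four reaction energies are electronic energies, computed at B3LYP-D3(BJ)/def2-SVP; the structures of reactants and products were optimised once, in the gas phase, and both media use them.

In the gas phase the hydrogen member shows a reaction energy of -9.5 kcal/mol, the propanoyl member one of -11.4 kcal/mol; the difference comes to 1.9 kcal/mol, and the lower value belongs to the propanoyl member.

In a conductor-like polarizable continuum model of toluene the reaction energy of the hydrogen member is -8.5 kcal/mol and that of the propanoyl member -10.6 kcal/mol; the two differ by 2.1 kcal/mol, with the propanoyl member the lower.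

On paper, the propanoyl member's reaction forwards and the hydrogen member's backwards add up to an exchange, whose energy is the propanoyl member's reaction energy less the hydrogen member's.

The hydrogen member's reaction energy shifts by +1.0 kcal/mol between the gas phase and the conductor-like model of toluene; the propanoyl member's shifts by +0.8 kcal/mol; the difference was -1.9 kcal/mol and becomes -2.1 kcal/mol: a change of 0.2 kcal/mol.

From 185 reactions of this class 196 pairs were formed and counted: a reaction energy shifts by 1.0 kcal/mol in the median, a difference by 0.2 kcal/mol (sizes only); eight in ten differences change by 0.4 kcal/mol at most; for the 145 pairs that can be ranked in the gas phase, the ranking in the conductor-like model of toluene is the same in 143, reversed in none and too close to call in 2; this pair is part of that count.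

For one more pair from the class, the difference in the gas phase serves as the estimate in the conductor-like model of toluene, to within 0.4 kcal/mol eight times out of ten; the lower member stays the lower in 143 of 145 pairs that can be ranked; single reaction energies are shifted at least twice as much, 1.0 kcal/mol against 0.2 kcal/mol in the median; what is measured is the change of medium, not the error of the continuum model.

For this pair the rule is off by 0.2 kcal/mol, a miss within the 0.4 kcal/mol that covers eight pairs in ten; and the propanoyl member keeps the lower reaction energy from the gas phase to the conductor-like model of toluene.

How often such an estimate holds was counted on some computed cases of the class; for further cases it may hold less often.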